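A methyl group and an isopropyl group sit on one end of the ketene, and a trifluoromethyl group and a hydrogen sit on the carbonyl carbon of the aldehyde: `CC(C)[C:6](C)=[C:5]=O.FC(F)(F)[CH:2]=[O:4]>>CC(C)[C@:6]1(C)[C:5](=O)[O:4][C@@H:2]1C(F)(F)F`. As drawn, from left to right, this step is a [2+2] cycloaddition of a ketene with a carbonyl compound to a beta-lactone.

In the ketene, C6 bears the methyl group and the isopropyl group and is doubly bonded to C5, so C6 carries no hydrogen. The carbon next to C6 in the isopropyl group bears one hydrogen and two methyl groups. C5 bears only its doubly bonded oxygen beside C6. In the aldehyde, C2 bears one hydrogen and the trifluoromethyl group, whose carbon, next to C2, carries three fluorines. C2 is doubly bonded to O4, and O4 has no other neighbour.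

Two bonds form in this step. C6-C2 joins the ketene carbon that carries the two alkyl groups to the aldehyde carbon. C5-O4 joins the ketene carbon that carries the oxygen to the aldehyde oxygen. C6-C5 drops to a single bond, and C2-O4 drops to a single bond. Both stay in place as links between their atoms, so every atom of the two starting molecules ends up in one product. The oxygen on C5 stays doubly bonded to C5 and is the carbonyl oxygen of the product.

The product holds a four-membered ring. That ring runs from C6 to C5, on to O4, on to C2 and back to C6. C5 ends with three neighbours: C6, O4 and the carbonyl oxygen. C6 ends with four carbon neighbours: the methyl carbon, the isopropyl carbon, C5 and C2. C2 ends with a hydrogen, the trifluoromethyl carbon, O4 and C6. C6 and C2 are ring neighbours, so the methyl, isopropyl and trifluoromethyl groups stand on adjacent ring atoms, and each of these two carbons carries four different groups. The product as drawn specifies the configuration at both.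

How far have C6-C2 and C5-O4 come at the saddle point, and where does that place stand among steps of the same class?

A bond's progress is the share made of its change in Wiberg bond order from end to end of the path; the energies, electronic, in the gas phase, at B3LYP-D3(BJ)/def2-SVP, count from the complex of the two partners. The barrier comes to 26.6 kcal/mol, the reaction energy to -32.2 kcal/mol. The saddle point in numbers: C6-C2 1.94 Å (bond order 0.50) and C5-O4 2.23 Å (bond order 0.19). At the saddle point the two forming bonds have come 35% of their way on the mean; its class, 342 steps computed alike, has a median of 34%, with eight of ten from 29% to 41%: this step lies inside that span. Of these steps the half with a reaction energy of -30.7 kcal/mol or under has its saddle points at a median of 32%, the other half at 36%: 4 points apart, the more downhill half the less far along, but step by step the tie is weak (a correlation of +0.33 between reaction energy and progress; under +0.50): in this class the two halves do not part clearly; this step is of the more downhill half. Three classes, computed alike and ordered by their median reaction energies, each with that median and, behind it, the median of how far the bonds have come at its saddle points: 145 steps of the kind a 1,3-dipolar cycloaddition of an azide to an alkyne: -66.6 kcal/mol, 22%; this step's own class, 342 steps: -30.7 kcal/mol, 34%; 34 steps of the kind a [2+2] cycloreversion of a beta-lactam to an alkene and an isocyanate: +13.8 kcal/mol, 66%. In this step's class the bonds have come within 7 points of the class's median in eight of ten or more of the steps: so much to allow for on a next step of the class.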